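In `C[C@:5]1([N+](=O)[O-])[CH2:9][CH:7]=[N:3]1>>C/[C:5]([N+](=O)[O-])=[N:3]\[CH:7]=[CH2:9]` the one bond that has to break is C9-C5, and none has to form. On the left, C5, C9, C7 and N3 make up a four-membered ring, with C7 doubly bonded to N3, and C5 carries a methyl group and a nitro group. On the right the ring is open: N3 links C5 and C7, C9 is a methylene end, and both groups remain on C5. In the same step C9-C7 rises to a double bond, N3-C5 rises to a double bond, and C7-N3 drops to a single bond. The step drawn here, read from left to right, is a four-electron ring opening of a 1-azetine.

The saddle point of this step and the minima on both sides were optimised at B3LYP-D3(BJ)/def2-SVP, in the gas phase. Every other level here is a single-point energy on those structures. How high does the saddle point stand above the ring, and how far does that number differ from level to level? What separates the open chain from the ring in energy?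

For all that is said below, unless something else is named, barriers are counted from the reactant at its lowest located minimum and given in electronic energy, in the gas phase, at B3LYP-D3(BJ)/def2-SVP. Three single-point levels stand beside the geometry's own. Taking the one with another functional and another basis set, from B3LYP-D3(BJ)/def2-SVP to PBE0-D3(BJ)/def2-TZVP//B3LYP-D3(BJ)/def2-SVP the barrier, counted from the reactant at its lowest located minimum, rises by 2.4 kcal/mol; both barriers are in electronic energy in the gas phase. The next level returns to the basis set of the optimisation with a third functional, and from B3LYP-D3(BJ)/def2-SVP to ωB97X-D/def2-SVP//B3LYP-D3(BJ)/def2-SVP the barrier, counted from the reactant at its lowest located minimum, rises by 5.8 kcal/mol; both barriers are in electronic energy in the gas phase. That functional is then kept and the basis set exchanged, and from B3LYP-D3(BJ)/def2-SVP to ωB97X-D/def2-TZVP//B3LYP-D3(BJ)/def2-SVP the barrier, counted from the reactant at its lowest located minimum, rises by 4.7 kcal/mol; both barriers are in electronic energy in the gas phase. Turning to the heights themselves, on the geometries optimised at B3LYP-D3(BJ)/def2-SVP, the saddle point's and those of the minima on both sides, the barrier in electronic energy above the reactant at its lowest located minimum in the gas phase comes to 36.0 kcal/mol at B3LYP-D3(BJ)/def2-SVP, 38.4 kcal/mol at PBE0-D3(BJ)/def2-TZVP, 41.8 kcal/mol at ωB97X-D/def2-SVP and 40.7 kcal/mol at ωB97X-D/def2-TZVP.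

The ring and the open chain also stand apart in energy, and the calculation reaches a reaction energy that comes to -7.6 kcal/mol in electronic energy between the reactant and the product, each at its lowest located minimum at B3LYP-D3(BJ)/def2-SVP in the gas phase. The first single-point level brings a reaction energy that comes to -3.3 kcal/mol in electronic energy between the reactant and the product, each at its lowest located minimum at PBE0-D3(BJ)/def2-TZVP//B3LYP-D3(BJ)/def2-SVP in the gas phase. The next level brings a reaction energy that comes to -1.3 kcal/mol in electronic energy between the reactant and the product, each at its lowest located minimum at ωB97X-D/def2-SVP//B3LYP-D3(BJ)/def2-SVP in the gas phase. The last brings a reaction energy that comes to -2.7 kcal/mol in electronic energy between the reactant and the product, each at its lowest located minimum at ωB97X-D/def2-TZVP//B3LYP-D3(BJ)/def2-SVP in the gas phase.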